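The forecaster reasoned that two new bonds would close a ring in one event, and that this event would be unsymmetrical. On the drawn structures, `[CH2:7]=[CH:4][C:8](=[CH2:6])C` offers its two methylene ends, C7 and C6, to the carbon-oxygen double bond of `[O:1]=[CH:9]c1cccs1`. C7-C9 forms and C6-O1 forms, giving the dihydropyran `C[C:8]1=[CH:4][CH2:7][C@H:9](c2cccs2)[O:1][CH2:6]1`. The thiophene ring stands on C9. The forecaster argued that this ring could steady a charge developing on C9, and that this should let the carbon-carbon bond run ahead of the carbon-oxygen bond. It reasoned that the carbon-carbon distance at the saddle point should take a value usual for attack on a carbonyl carbon, and that the carbon-oxygen distance should be the longer of the two. The forecaster judged that an aldehyde with no acid to help it would be a reluctant reaction partner, so the climb was expected to lie above that of an all-carbon cycloaddition with an activated alkene. The forecaster concluded that such distances, set against those of the finished ring, would describe a saddle point between the two ends of the path.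

For naming, partner A is `[CH2:7]=[CH:4][C:8](=[CH2:6])C`, which bears C4, C6, C7 and C8, and partner B is `[O:1]=[CH:9]c1cccs1`, which bears O1 and C9. In the optimised saddle point the reacting atoms form a ring of six atoms, in the endo arrangement. The carbon-carbon contact comes out with C7-C9 measuring 2.09 Å at the transition state, against C7-C9 measuring 1.53 Å at the product end of the path. The blind forecast of 2.15 Å for C7-C9 at the transition state is 0.06 Å longer than the calculated value and counts as a hit. The other contact is found with C6-O1 measuring 1.96 Å, to be set beside C6-O1 measuring 1.41 Å at the product end of the path. On this distance, the blind forecast of 2.40 Å for C6-O1 at the transition state is 0.44 Å longer than the calculated value. The guess that the carbon-oxygen distance would be the longer of the two does not hold.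

Distances to carbon and to oxygen are of different kinds, and bond orders put the two contacts on one scale. Here charges are IAO charges and bond orders are Wiberg bond orders in the IAO basis, at B3LYP-D3(BJ)/def2-SVP. By that count, the bond order of C7-C9 at the transition state, 0.44, and that of C6-O1, 0.42, are about the same. Along the way to the product, along the path C7-C9 and C6-O1 change together, and the path has a single stage. The calculation also finds that partner A has given up 0.21 e of charge at the transition state.

The height of the climb comes next, and a convention is needed for it: barriers are counted from the separated molecules; unless something else is named they are given in electronic energy, in the gas phase, at ωB97M-V/def2-TZVP//B3LYP-D3(BJ)/def2-SVP. At the level of the geometry, splitting the climb into its parts shows that the 29.2 kcal/mol of electronic energy to distort partner A, the 13.4 kcal/mol of electronic energy to distort partner B and the electronic interaction energy of -19.9 kcal/mol between them add up to the barrier of 22.7 kcal/mol in electronic energy above the separated molecules at B3LYP-D3(BJ)/def2-SVP in the gas phase. The refined energy yields a 28.4 kcal/mol barrier in electronic energy above the separated molecules at ωB97M-V/def2-TZVP//B3LYP-D3(BJ)/def2-SVP in the gas phase. Set against this number, the blind forecast of 26.0 kcal/mol for the barrier in electronic energy above the separated molecules at ωB97M-V/def2-TZVP//B3LYP-D3(BJ)/def2-SVP in the gas phase lies 2.4 kcal/mol under the calculated value.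

What remains is where the saddle point stands between the two ends of the path. In bond order, the two forming bonds have made 43% of their change in bond order on average at the transition state. The blind forecast that the transition state would be central holds: the transition state is central.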